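Notes for later, on one saddle point. Two bonds have to be made in `Fc1ccc([C:1]#[N+:9][O-:8])cc1.CS[C:7]#[CH:5]>>CS[c:7]1[o:8][n:9][c:1](-c2ccc(F)cc2)[cH:5]1`: C1-C5 and O8-C7. On the left, C1 carries the fluorophenyl ring and is triple-bonded to N9, and N9 bears O8, with a formal plus charge on N9 and a formal minus charge on O8. In the other partner, C5 carries the hydrogen, C7 carries the methylthio group, and C5-C7 is drawn as a triple bond. On the right, C1 is joined to C5 and O8 is joined to C7, so a ring closes through C7, O8, N9, C1 and C5. That product ring has five atoms. The fluorophenyl ring stays on C1, and the methylthio group stays on C7, the ring carbon next to O8.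

The step drawn here, read from left to right, is a 1,3-dipolar cycloaddition of a nitrile oxide to an alkyne.

At the saddle point the reacting atoms form a ring of five atoms. The saddle point and the minima on both sides were optimised at B3LYP-D3(BJ)/def2-SVP in gas phase, and every other level here is a single point on those geometries. What do I want to pin down? How high is the barrier at the geometry's own level? What does each single-point level give, and how far does its number stand from that one?

The level is B3LYP-D3(BJ)/def2-SVP in the gas phase, the energies are given in electronic energy and a barrier is counted from the separated molecules, unless something else is named.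

The geometry's own level comes up to start with. The saddle point carries a barrier that comes to 8.6 kcal/mol in electronic energy above the separated molecules at B3LYP-D3(BJ)/def2-SVP in the gas phase. For the whole step, the calculation arrives at a reaction energy of -81.5 kcal/mol in electronic energy between the separate, relaxed molecules of the two sides at B3LYP-D3(BJ)/def2-SVP in the gas phase.

Next come the two single-point levels, taken one basis set after the other. Start with M06-2X/6-31G(d). Here the saddle point carries a barrier that comes to 13.4 kcal/mol in electronic energy above the separated molecules at M06-2X/6-31G(d)//B3LYP-D3(BJ)/def2-SVP in the gas phase. From B3LYP-D3(BJ)/def2-SVP to M06-2X/6-31G(d)//B3LYP-D3(BJ)/def2-SVP the barrier, counted from the separated molecules, rises by 4.8 kcal/mol; both barriers are in electronic energy in the gas phase. The whole step comes to a reaction energy of -88.8 kcal/mol in electronic energy between the separate, relaxed molecules of the two sides at M06-2X/6-31G(d)//B3LYP-D3(BJ)/def2-SVP in the gas phase.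

Now M06-2X/6-311+G(d,p), on those same geometries. The saddle point has a barrier that comes to 15.1 kcal/mol in electronic energy above the separated molecules at M06-2X/6-311+G(d,p)//B3LYP-D3(BJ)/def2-SVP in the gas phase. The whole step comes to a reaction energy of -81.9 kcal/mol in electronic energy between the separate, relaxed molecules of the two sides at M06-2X/6-311+G(d,p)//B3LYP-D3(BJ)/def2-SVP in the gas phase. Last entry for these notes: from B3LYP-D3(BJ)/def2-SVP to M06-2X/6-311+G(d,p)//B3LYP-D3(BJ)/def2-SVP the barrier, counted from the separated molecules, rises by 6.5 kcal/mol; both barriers are in electronic energy in the gas phase.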